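The first thought on seeing `O=C1CC[N+:1](=[CH2:7])[N-:9]1.CC(=O)[C:3]#[CH:4]>>CC(=O)[C:3]1=[CH:4][N:9]2C(=O)CC[N:1]2[CH2:7]1` would be that the charge-bearing N9 should close onto the terminal C4.

As drawn, from left to right, this step is a 1,3-dipolar cycloaddition of an azomethine imine to an alkyne.

Partner A is `[CH2:7]=[N+:1]1CCC(=O)[N-:9]1`, which bears N1, C7 and N9, and partner B is `[CH:4]#[C:3]C(C)=O`, which bears C3 and C4.

What do the drawings show? In partner A, N1 bears a positive charge and a double bond to the methylene carbon C7. N9 bears the negative charge and stands next to the ring carbonyl. In partner B, the ketone group stands on C3, and C4 is the terminal alkyne carbon. Two bonds form, C7-C3 and N9-C4, and C7-N1 drops to a single bond. C3-C4 ends as a double bond, and the atoms C3, C4, N9, N1 and C7 stand in one new ring.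

What shape should the transition state have? The forecaster reasoned that the nitrogen lone pair would push into the alkyne at C4. It reasoned that this push would draw N9-C4 in tighter than C7-C3. The forecaster assumed that the ketone group on C3 would also keep C7-C3 at a greater distance. It expected both forming bonds to be long at the transition state, with C7-C3 the longer. The forecaster judged both partners reactive, and it guessed the barrier from the complex on that ground. It argued that a strongly exothermic closure should place the transition state early.

How long are the forming bonds at the saddle point? The calculation locates this point with a single imaginary frequency of 372i cm-1. The optimised structure has C7-C3 measuring 2.32 Å at the transition state. The forecast of 2.45 Å for C7-C3 came out 0.13 Å too long, which counts as a hit. Its other forming contact shows N9-C4 measuring 2.07 Å. The forecast of 2.15 Å for N9-C4 came out 0.08 Å too long, which counts as a hit. The product carries C7-C3 measuring 1.52 Å at the product end of the path and N9-C4 measuring 1.37 Å.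

How high is the climb to that saddle point? Unless something else is named, barriers are counted from the complex of the two partners and given in electronic energy, in the gas phase, at ωB97M-V/def2-TZVP//B3LYP-D3(BJ)/def2-SVP. On the geometries optimised at B3LYP-D3(BJ)/def2-SVP, the saddle point's and those of the minima on both sides, the barrier in electronic energy above the complex of the two partners in the gas phase comes to 12.4 kcal/mol at B3LYP-D3(BJ)/def2-SVP, 12.0 kcal/mol at B3LYP-D3(BJ)/6-31G(d), 10.6 kcal/mol at PBE0-D3(BJ)/def2-TZVP, 14.5 kcal/mol at ωB97X-D/6-311+G(d,p) and 13.7 kcal/mol at ωB97M-V/def2-TZVP. The blind forecast of 12.0 kcal/mol for the barrier in electronic energy above the complex of the two partners at ωB97M-V/def2-TZVP//B3LYP-D3(BJ)/def2-SVP in the gas phase came out 1.7 kcal/mol too low, which counts as a hit. From end to end of the path, the calculation arrives at a reaction energy of -56.5 kcal/mol in electronic energy between the minima at the two ends of the path at ωB97M-V/def2-TZVP//B3LYP-D3(BJ)/def2-SVP in the gas phase.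

What does the saddle point cost each partner? The electronic distortion energy of partner A at B3LYP-D3(BJ)/def2-SVP in the gas phase, 10.1 kcal/mol, is larger than that of partner B, 8.7 kcal/mol. Set against this distortion stands an electronic interaction energy of -18.5 kcal/mol between the two distorted partners at the transition state at B3LYP-D3(BJ)/def2-SVP in the gas phase.

What remains is the look of the saddle point. By bond order is meant the Wiberg bond order in the IAO basis, by charge the IAO charge, at B3LYP-D3(BJ)/def2-SVP. The forming bonds reach a bond order of 0.26 for C7-C3 at the transition state and a bond order of 0.36 for N9-C4. Beside them stand a bond order of 1.45 for C7-N1 and a bond order of 2.43 for C3-C4. Between the partners, partner A has given up 0.14 e of charge at the transition state, and partner B has taken up 0.14 e of charge at the transition state. Along the path the bonds change in one stage, and along the path N9-C4 and C7-C3 change together. C7-C3 has made 26% of its change in bond order at the transition state, and N9-C4 has made 31% of its change in bond order. On average the two forming bonds stand at 28% of their change in bond order. The blind forecast that the transition state would be early holds: the saddle point is early.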